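What has to be known about this molecule before anything can be said of its fate? Start at the reactant end of the path, with the minimum itself, and read the structures as drawn. The reaction is `C/[C:6](N)=[N:3]\[C@H:8](N)[N:7](C)C>>C[C@@:6](N)(/[N:3]=[CH:8]/N)[N:7](C)C`.

On the left, C6 carries a methyl group and an amino group and is double-bonded to N3. N3 is joined to C8, and C8 carries one hydrogen, an amino group and, through N7, the dimethylamino group. On the right the dimethylamino group stands on C6, while C8 keeps its hydrogen and its amino group. The dimethylamino group has therefore crossed from one carbon to the other, over N3. Four bonds are concerned. N7-C6 forms. C8-N7 breaks. C6-N3 drops to a single bond. C8-N3 rises to a double bond. In the transition state the reacting atoms form a ring of four atoms: C6, N3, C8 and N7.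

A sceptic stops here, because a drawing gives connections and nothing besides. Where on the path does the transition state lie? How high is it? Does the path pass through any resting place between its two ends? Do the two bonds at N7 change together, or one after the other? And how do the two ends compare in energy? Each of these needs a number, and each number needs its terms fixed beforehand: what follows is electronic energy at B3LYP-D3(BJ)/def2-SVP in the gas phase wherever nothing else is named, with each barrier counted from the minimum at the reactant end of the path. Likewise, the bond orders are of Wiberg's kind, in the IAO basis.

The place to inspect on the path is N7, with its two partners C6 and C8. 2% into the stretch of the path in which the bonds change, the electronic energy at B3LYP-D3(BJ)/def2-SVP in the gas phase stands at 26.4 kcal/mol above the minimum at the reactant end of the path; N7-C6 is 2.44 Å long (bond order 0.04), C8-N7 is 1.59 Å long (0.86).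

Now the summit: where on the path does it lie? The transition state comes at 48% of the stretch of the path in which the bonds change, and judged by how far the bond changes have come, the transition state is central. What is there to see in the molecule at that place? Look again at N7, held between C6 and C8. 48% into the stretch of the path in which the bonds change, the electronic energy at B3LYP-D3(BJ)/def2-SVP in the gas phase stands at 44.9 kcal/mol above the minimum at the reactant end of the path; N7-C6 is 2.17 Å long (bond order 0.33), C8-N7 is 2.13 Å long (0.35).

How high is that summit when stated as a barrier? The calculation puts the climb at a 44.9 kcal/mol barrier in electronic energy above the minimum at the reactant end of the path at B3LYP-D3(BJ)/def2-SVP in the gas phase. Right beside that barrier comes a 51.2 kcal/mol barrier in electronic energy above the minimum at the reactant end of the path at ωB97M-V/def2-TZVP//B3LYP-D3(BJ)/def2-SVP in the gas phase.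

Next comes the question of a hidden stop along the way. The path has a single stage. That leaves the two bonds at N7: do they change together, or one after the other? The test is the place on the path at which each has gone through the middle of its change. N7-C6 reaches half of its change at 61% of the stretch of the path in which the bonds change, and C8-N7 reaches half of its change at 37% of that stretch.

On the far side of the summit, the thing to look at is again N7 with its two partners. 99% into the stretch of the path in which the bonds change, the electronic energy at B3LYP-D3(BJ)/def2-SVP in the gas phase stands at 25.0 kcal/mol above the minimum at the reactant end of the path; N7-C6 is 1.59 Å long (bond order 0.87), C8-N7 is 2.42 Å long (0.04).

The point at 99% of that stretch is not the path's end: its energy stands 21.4 kcal/mol above the minimum at the product end of the path. The step carries a 3.6 kcal/mol reaction energy in electronic energy between the minima at the two ends of the path at B3LYP-D3(BJ)/def2-SVP in the gas phase.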